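`C[CH:2]=[CH2:9].N#Cc1ccc([C:10](=[O:7])[O:4][OH:6])cc1`

Study notes, for later. Bonds to make: C9-O6, C2-O6 and H6-O7; bonds to break: O6-H6 and O6-O4; the reaction as drawn is `C[CH:2]=[CH2:9].N#Cc1ccc([C:10](=[O:7])[O:4][OH:6])cc1>>C[C@@H:2]1[CH2:9][O:6]1.N#Cc1ccc([C:10]([OH:7])=[O:4])cc1`. As drawn, from left to right, this step is an epoxidation of an alkene by a peracid (the Prilezhaev reaction).

Reading the labels: O6 is the outer oxygen of the peroxide unit, carrying H6 and joined to O4, and O4 sits on C10. On the product side O6 bridges C2 and C9, so a three-membered ring closes, with the methyl group on C2. H6 ends up on O7, the oxygen drawn double to C10 in the reactant. C10-O7 drops to a single bond, O4-C10 rises to a double bond, and C9-C2 drops to a single bond. The cyano group on the benzene ring is drawn alike on both sides.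

The saddle point and the minima on both sides were optimised at B3LYP-D3(BJ)/def2-SVP in the gas phase; M06-2X/6-311+G(d,p) and ωB97M-V/def2-TZVP are single points on those structures. What I want to pin down: how high is the barrier at each level, and how far does the number differ from one level to another? What does the reaction energy come to at each?

Energies are given in electronic energy at B3LYP-D3(BJ)/def2-SVP in the gas phase, unless something else is named, and a barrier is counted from the separated molecules.

I note the shifts ahead of the barriers, one level at a time. For the first single-point level, from B3LYP-D3(BJ)/def2-SVP to M06-2X/6-311+G(d,p)//B3LYP-D3(BJ)/def2-SVP the barrier, counted from the separated molecules, rises by 12.4 kcal/mol; both barriers are in electronic energy in the gas phase. For the second, from B3LYP-D3(BJ)/def2-SVP to ωB97M-V/def2-TZVP//B3LYP-D3(BJ)/def2-SVP the barrier, counted from the separated molecules, rises by 10.3 kcal/mol; both barriers are in electronic energy in the gas phase.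

Now the barriers themselves, in the same order of levels. With the saddle point and the minima on both sides kept as optimised at B3LYP-D3(BJ)/def2-SVP, the barrier in electronic energy above the separated molecules in the gas phase comes to 10.7 kcal/mol at B3LYP-D3(BJ)/def2-SVP, 23.1 kcal/mol at M06-2X/6-311+G(d,p) and 21.0 kcal/mol at ωB97M-V/def2-TZVP.

The last thing to write down is the energy gap between the two sides of the step, level by level. For the two ends of the step, the calculation has a reaction energy between the separate, relaxed molecules of the two sides, in electronic energy at B3LYP-D3(BJ)/def2-SVP in the gas phase that comes to -49.4 kcal/mol. Next comes a reaction energy between the separate, relaxed molecules of the two sides, in electronic energy at M06-2X/6-311+G(d,p)//B3LYP-D3(BJ)/def2-SVP in the gas phase that comes to -56.3 kcal/mol. Then comes a reaction energy between the separate, relaxed molecules of the two sides, in electronic energy at ωB97M-V/def2-TZVP//B3LYP-D3(BJ)/def2-SVP in the gas phase that comes to -51.2 kcal/mol.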